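Notes to self on this step. Reactant end of the path, before any bond has started to change: two separate molecules. The step as drawn: `[NH:8]=[NH+:6][NH-:7].COC(=O)[CH:9]=[CH2:1]>>COC(=O)[C@@H:9]1[NH:7][NH:6][NH:8][CH2:1]1`.

As drawn, from left to right, this step is a 1,3-dipolar cycloaddition of an azimine to an alkene.

On the left stands `[NH:8]=[NH+:6][NH-:7]`, a chain of three nitrogens, each carrying one hydrogen. N8 sits at one end of the chain, joined to N6 by a double bond. N6 is the centre of the chain and carries the formal positive charge. N7 sits at the other end and carries the formal negative charge. N6-N7 is drawn as a single bond on both sides of the arrow.

The other molecule is `COC(=O)[CH:9]=[CH2:1]`, a methyl ester with an alkene attached at its carbonyl carbon. C1 and C9 are the two alkene carbons. C1 is the methylene end and bears two hydrogens. C9 bears one hydrogen and the ester group, so the carbonyl carbon sits right next to a reacting atom.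

Now which ends meet? The new bond N8-C1 forms at the methylene end. The new bond N7-C9 forms at the carbon with the ester group. N8-N6 drops to a single bond, and C1-C9 drops to a single bond. The formal charges on N6 and N7 are gone on the right.

The product is `COC(=O)[C@H:9]1[CH2:1][NH:8][NH:6][NH:7]1`, a five-membered ring. Going round it: C9, N7, N6, N8, C1, and back to C9. That makes three nitrogens in a row, each still with its one hydrogen, closed by two carbons. The ester group stays on C9, outside the ring, and C9 is drawn with a defined configuration. The ring carbon with the ester group has N7 as its neighbour, and the methylene carbon has N8.

Between the two ends lies the saddle point, where the reacting atoms N8, N6, N7, C9 and C1 form a ring of five atoms. Its shape is endo, with the ester's carbonyl group s-cis to the reacting C1-C9 double bond. Where on the path does this saddle point lie?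

A bond's progress is the share made of its change in Wiberg bond order from end to end of the path; the energies, electronic, in the gas phase, at B3LYP-D3(BJ)/def2-SVP, count from the complex of the two partners. The barrier comes to 14.2 kcal/mol, the reaction energy to -14.8 kcal/mol. At the saddle point N8-C1 measures 1.90 Å (bond order 0.53) and N7-C9 measures 2.41 Å (bond order 0.26). The 45 steps of its class, computed alike, have a median of 39% for how far the two forming bonds have come at the saddle point, and eight of ten lie between 35% and 41%; here it is 40% on the mean: this step lies at the upper edge of that span, within a point of its end. Up to a reaction energy of -26.9 kcal/mol, their median, these steps make up the more downhill half, with saddle points at a median of 38%; the other half at 40%: in this class the bonds have come less far at the saddle points of the more downhill steps; this step is of the less downhill half. Taken class by class, 87 classes computed alike: the classes' saddle points lie at a median of 27% in the third with the most downhill median reaction energies (-107.9 kcal/mol to -31.5 kcal/mol), 39% in the middle third, 51% in the third at the uphill end (-9.5 kcal/mol to +39.7 kcal/mol); this step's class, at -26.9 kcal/mol, belongs to the middle third; for related steps textbooks know this direction, the more downhill the earlier the saddle point, as the Hammond postulate. Within 4 points of the median of this step's class: there lie eight of ten or more of its steps, and so much a next step of the class has to allow for; less far the more downhill that next step is.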